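When the azide and the alkyne meet, which carbon lands on which nitrogen?

Start from the drawings. The azide is `CS(=O)(=O)[N:1]=[N+:3]=[N-:6]`. Reading along its chain: N1 carries the methylsulfonyl group, N3 is the middle nitrogen, and N6 is the terminal nitrogen, bonded to N3 alone. The alkyne is `COC(=O)OC[C:4]#[CH:5]`. C4 is the substituted carbon, carrying a methylene that leads through oxygen to the methyl carbonate; C5 is the terminal carbon, with one hydrogen on it. The azide has to use its two ends, N1 and N6, and the alkyne its two carbons. Each way of pairing them closes a ring of five atoms: N1, N3, N6, C4, C5. Two pairings, two paths.

The substituted carbon at terminal nitrogen path is `CS(=O)(=O)[N:1]=[N+:3]=[N-:6].COC(=O)OC[C:4]#[CH:5]>>COC(=O)OC[c:4]1[n:6][n:3][n:1](S(C)(=O)=O)[cH:5]1`. Here N1-C5 forms and N6-C4 forms. In the ring, N1 with its sulfonyl group is bonded to C5, and C4 with its chain is bonded to N6.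

The substituted carbon at substituted nitrogen path is `CS(=O)(=O)[N:1]=[N+:3]=[N-:6].COC(=O)OC[C:4]#[CH:5]>>COC(=O)OC[c:4]1[n:1](S(C)(=O)=O)[n:3][n:6][cH:5]1`. Here N1-C4 forms and N6-C5 forms. Now the sulfonyl nitrogen and the chain stand on neighbouring ring atoms, and C5 with its hydrogen is bonded to N6. Same atoms, same ring size, different pairing.

Yardstick for the bonds: by bond order is meant the Wiberg bond order in the IAO basis, at B3LYP-D3(BJ)/def2-SVP. What is open: at each transition state, how far have the two new bonds come, and is one of them out in front? How high is each barrier? Which path does the calculation favour, and by how much? Do the two transition states differ in how far along they are?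

Take the substituted carbon at terminal nitrogen path to its transition state, where the reacting atoms form the ring of five atoms. At that point N1-C5 stands at 25% of its change in bond order at the transition state of the substituted carbon at terminal nitrogen path, and N6-C4 stands at 22% of its change in bond order. Is one bond out in front here? N1-C5 and N6-C4 are about equally far along at the transition state of the substituted carbon at terminal nitrogen path.

Now the same questions for the other pairing, at the transition state of the substituted carbon at substituted nitrogen path. There N1-C4 stands at 21% of its change in bond order at the transition state of the substituted carbon at substituted nitrogen path, and N6-C5 stands at 24% of its change in bond order. Out in front? N6-C5 and N1-C4 are about equally far along at the transition state of the substituted carbon at substituted nitrogen path.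

On to the energies, with the convention noted here: energies are given in electronic energy at ωB97M-V/def2-TZVP//B3LYP-D3(BJ)/def2-SVP in the gas phase and a barrier is counted from the separated molecules, unless something else is named. How high is each barrier, and how do the two stand against each other? From the substituted carbon at terminal nitrogen path to the substituted carbon at substituted nitrogen path the barrier in electronic energy above the separated molecules at ωB97M-V/def2-TZVP//B3LYP-D3(BJ)/def2-SVP in the gas phase goes down by 2.5 kcal/mol, from 18.8 kcal/mol to 16.3 kcal/mol. On the choice between the two, the substituted carbon at substituted nitrogen path is favoured over the substituted carbon at terminal nitrogen path, of the paths computed.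

Do the transition states differ in how far the bonds have come? The two paths are about the same in the mean share of their change in bond order that the two forming bonds have made and the synchronicity, all at the transition state. As for their place along the path, the transition state is early in both paths.

Then the products. The ring `COC(=O)OCc1cn(S(C)(=O)=O)nn1` comes with a reaction energy of -69.7 kcal/mol in electronic energy between the separate, relaxed molecules of the two sides at ωB97M-V/def2-TZVP//B3LYP-D3(BJ)/def2-SVP in the gas phase on the substituted carbon at terminal nitrogen path. The ring `COC(=O)OCc1cnnn1S(C)(=O)=O` comes with a reaction energy of -68.7 kcal/mol in electronic energy between the separate, relaxed molecules of the two sides at ωB97M-V/def2-TZVP//B3LYP-D3(BJ)/def2-SVP in the gas phase on the substituted carbon at substituted nitrogen path.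

Last check on the barriers: the barrier in electronic energy above the separated molecules at B3LYP-D3(BJ)/def2-SVP in the gas phase on the substituted carbon at terminal nitrogen path, 12.1 kcal/mol, is higher than that on the substituted carbon at substituted nitrogen path, 7.8 kcal/mol.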